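What happens along the path of `O=[C:7]1[CH:6]=[C:3](Cl)[C@H:2]1c1ccco1>>O=[C:7]=[CH:6]/[C:3](Cl)=[CH:2]\c1ccco1`, and where does its transition state lie?

Let us begin with what the drawing tells us, before any calculation. The reactant is built around a four-membered ring. C7 is the carbonyl carbon, and it carries the oxygen. Its neighbours in the ring are C6, which bears a hydrogen, and C2, which bears a hydrogen and the furyl group. C3 carries the chlorine, and it stands between C6 and C2. The drawn ring double bond joins C6 and C3, so C2 is the one saturated ring carbon.

Now compare the two sides of the arrow. C7-C2 breaks. C7-C6 rises to a double bond, C3-C2 rises to a double bond, and C6-C3 drops to a single bond. The chlorine stays on C3, and the furyl group stays on C2. As drawn, from left to right, this step is an electrocyclic ring opening of a cyclobutenone to a vinylketene.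

Before looking at any result, it is worth asking what someone with only these structures would foresee. From the structures one would expect the carbonyl to ease the opening, since the forming ketene should accept electron density from the breaking bond. The furyl group on C2 should stabilize the partly formed double bond at that carbon. The chlorine on C3 should withdraw a little by induction and donate a little into the new double bond. The forecaster noticed that the furyl group ends up on the same side as C6 in the drawn product. It reasoned that this inward turn would carry a penalty in the barrier. The forecaster inferred a barrier height from these opposing effects. It reasoned that the reaction would be close to thermoneutral, so the transition state should lie roughly midway. The forecaster pictured the bond cleavage and the reorganization of the pi system as one coupled motion, so the path should run in a single stage.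

That is the expectation, so now we walk along the path itself, from the reactant end toward the product end. Two conventions come along on the walk. What follows is electronic energy at B3LYP-D3(BJ)/def2-SVP in the gas phase wherever nothing else is named, with each barrier counted from the minimum at the reactant end of the path. In the same way, the charges are IAO charges and the bond orders are of Wiberg's kind, in the IAO basis.

The thing to watch is the ring bond that must break. At 6% of the stretch of the path in which the bonds change the electronic energy at B3LYP-D3(BJ)/def2-SVP in the gas phase is 9.5 kcal/mol above the minimum at the reactant end of the path, with C7-C2 at 1.70 Å (bond order 0.79).

Where, then, is the highest point of the climb? The transition state lies at 56% of the stretch of the path in which the bonds change. And what does the breaking bond look like up there? At 56% of the stretch of the path in which the bonds change the electronic energy at B3LYP-D3(BJ)/def2-SVP in the gas phase is 22.4 kcal/mol above the minimum at the reactant end of the path, with C7-C2 at 2.15 Å (bond order 0.37).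

How high is that summit? The saddle point stands at the top of a 22.4 kcal/mol barrier in electronic energy above the minimum at the reactant end of the path at B3LYP-D3(BJ)/def2-SVP in the gas phase. Beside it stands a 27.0 kcal/mol barrier in electronic energy above the minimum at the reactant end of the path at ωB97M-V/def2-TZVP//B3LYP-D3(BJ)/def2-SVP in the gas phase.

Now we can go back to the three points raised from the structures. On the height of the climb, the blind forecast of 27.0 kcal/mol for the barrier in electronic energy above the minimum at the reactant end of the path at B3LYP-D3(BJ)/def2-SVP in the gas phase came out 4.6 kcal/mol too high. The blind forecast that the transition state would be central does not hold: judged by how far the bond changes have come, the transition state is late. Turning to the course of the bonds, the forecast that the path would run in one stage holds: along the path the bonds change in one stage.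

What remains is the far side of the summit, and the bond to keep following is still C7-C2. At 97% of the stretch of the path in which the bonds change the electronic energy at B3LYP-D3(BJ)/def2-SVP in the gas phase is 12.9 kcal/mol above the minimum at the reactant end of the path, with C7-C2 at 2.52 Å (bond order 0.10).

The point at 97% of that stretch is not the path's end: its energy stands 20.8 kcal/mol above the minimum at the product end of the path. The calculation gives a reaction energy in electronic energy between the minima at the two ends of the path at B3LYP-D3(BJ)/def2-SVP in the gas phase that comes to -7.9 kcal/mol.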